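`CC(=O)[CH:8]=[N+:7]=[N-:2].CC[C:3]#[C:9]C>>CC[C:3]1=[C:9](C)[C@H:8](C(C)=O)[N:7]=[N:2]1`

`CC(=O)[CH:8]=[N+:7]=[N-:2].C[C:9]#[C:3]CO>>CC(=O)[C@H:8]1[N:7]=[N:2][C:3](CO)=[C:9]1C`

Taken from left to right as drawn, each of the two reactions is a 1,3-dipolar cycloaddition of a diazo compound to an alkyne.

The ethyl member carries an ethyl group on C3 of the alkyne, and the hydroxymethyl member carries a hydroxymethyl group on that atom, with a hydroxyl group in the place of the terminal methyl group of ethyl. On the left-hand side of each reaction stand two molecules. One is common to both members: a diazo compound whose C8 bears a hydrogen and an acetyl group and is joined to N7, with N2 at the end of the chain. The other is the alkyne, with C3 and C9 joined by a triple bond and a methyl group on C9. On the right-hand side stands one molecule, a ring of five atoms: C8, N7, N2, C3 and C9. Two bonds are new, C8-C9 and N2-C3, and they close this ring. No bond is gone. C9-C3 drops from a triple to a double bond, and C8-N7 drops to a single bond. The formal charges on N7 and N2 are absent from the right-hand side. The changed group stands on C3 on both sides, an atom of the triple bond on the left and a ring atom bonded to N2 and C9 on the right. Its carbon next to C3 is a methylene carbon in both members, and the atom that differs lies one atom beyond it.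

What is compared throughout is the reaction energy at B3LYP-D3(BJ)/def2-SVP in the gas phase; for both members the reaction energy is taken between the separate, relaxed molecules of the two sides, right-hand side less left-hand side; lower means further towards the negative; at 1.0 kcal/mol or less apart, two reaction energies are too close to call; structures are not part of the comparison: reactants and products are those of B3LYP-D3(BJ)/def2-SVP, and so are the harmonic frequencies; free energy is meant at 298.15 K, with each molecule as an ideal gas at 1 atm; a product that is one molecule has less free motion than the two reactants had, and only the free energy counts that loss of entropy. In electronic energy the reaction energy of the ethyl member is -46.6 kcal/mol and that of the hydroxymethyl member -48.3 kcal/mol: a difference of 1.7 kcal/mol, and the hydroxymethyl member lies lower. The reaction energies in free energy are -28.3 kcal/mol (the ethyl member) and -29.7 kcal/mol (the hydroxymethyl member); the difference comes to 1.4 kcal/mol, and the lower value belongs to the hydroxymethyl member. The difference, the hydroxymethyl member's reaction energy less the ethyl member's, is itself a reaction energy: that of a formal exchange, the hydroxymethyl member's reaction run forwards and the ethyl member's run backwards. The shifts from electronic energy to free energy are +18.3 kcal/mol (the ethyl member) and +18.6 kcal/mol (the hydroxymethyl member); the difference between the two changes by 0.3 kcal/mol, from -1.7 kcal/mol to -1.4 kcal/mol. For 566 counted pairs from 491 reactions of the class, this change of the kind of energy shifts a reaction energy by 17.7 kcal/mol and the difference within a pair by 0.6 kcal/mol, median sizes; in eight pairs out of ten the difference changes by at most 1.3 kcal/mol; ranking is possible in electronic energy for 448 pairs: in free energy the ranking comes out the same in 392, opposite in none, too close to call in 56; this pair was itself counted for the class. In the case of one more pair from this class, the difference in free energy can be put equal to the one in electronic energy, a rule that is off by 1.3 kcal/mol or less eight times out of ten; the lower member stays the lower in 392 of 448 pairs that can be ranked; single reaction energies are shifted at least twice as much, 17.7 kcal/mol against 0.6 kcal/mol in the median; the counts compare one setting with the other and give no verdict on the harmonic treatment. The rule, applied to this pair, misses by 0.3 kcal/mol, within the 1.3 kcal/mol allowed; and the hydroxymethyl member keeps the lower reaction energy from electronic energy to free energy.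

How often such an estimate holds was counted on some computed cases of the class; for further cases it may hold less often.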